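Start with what you can read off the drawings. The first partner, in both members, is `O=[N+]([O-])/[CH:5]=[CH:9]/[CH:3]=[CH2:6]`. Its nitro group sits on C5, and the other end of the chain, C6, is a methylene end with nothing on it. The second partner is the aldehyde `Brc1ccc(C[CH:8]=[O:7])cc1`. Its carbonyl carbon C8 carries a methylene group, and that methylene carries the 4-bromophenyl ring. In the other member the aldehyde is `Fc1c(F)c(F)c(C[CH:8]=[O:7])c(F)c1F`, with a pentafluorophenyl ring on the same methylene. That ring is the one change. Where does it sit? On no atom that gains a bond, but on an atom next to one: the methylene stands between the ring and C8.

What must happen to these molecules? Here is the reaction as drawn for the 4-bromophenyl member: `O=[N+]([O-])/[CH:5]=[CH:9]/[CH:3]=[CH2:6].Brc1ccc(C[CH:8]=[O:7])cc1>>O=[N+]([O-])[C@H:5]1[CH:9]=[CH:3][CH2:6][C@H:8](Cc2ccc(Br)cc2)[O:7]1`. Read it bond by bond. C6-C8 forms and C5-O7 forms, so a ring of six atoms closes. C8-O7 drops to a single bond, C6-C3 and C9-C5 each drop to a single bond, and C3-C9 rises to a double bond.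

What would you forecast with nothing but these drawings? The forecaster reasoned that the nitro group would leave the diene short of electrons. It reasoned that the aldehyde would then be the partner giving electrons through its carbonyl group. Anything draining density from that group should make the aldehyde a poorer partner. The pentafluorophenyl ring was thought to pull much more strongly than the 4-bromophenyl ring, and the forecaster expected the higher barrier for that member. The forecaster thought the saturated methylene would blunt that pull, and it guessed a figure for the gap between the two barriers.

Here the level is ωB97M-V/def2-TZVP//B3LYP-D3(BJ)/def2-SVP in the gas phase, energies are told in electronic energy and a barrier is measured from the separated molecules, save where something else is named. The blind forecast that the 4-bromophenyl member would have the lower barrier holds: the barrier in electronic energy above the separated molecules at ωB97M-V/def2-TZVP//B3LYP-D3(BJ)/def2-SVP in the gas phase for the pentafluorophenyl member, 27.4 kcal/mol, is higher than that for the 4-bromophenyl member, 25.8 kcal/mol. As for the size of the gap, the blind forecast of 1.5 kcal/mol for the gap by which the 4-bromophenyl member would lie below the other, both barriers taken in electronic energy above the separated molecules at ωB97M-V/def2-TZVP//B3LYP-D3(BJ)/def2-SVP in the gas phase, came out 0.1 kcal/mol too small, which counts as a hit. Stated from one member to the other, the barrier in electronic energy above the separated molecules at ωB97M-V/def2-TZVP//B3LYP-D3(BJ)/def2-SVP in the gas phase of the pentafluorophenyl member lies 1.6 kcal/mol above that of the 4-bromophenyl member.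

Now go to the saddle points themselves. The reacting atoms form a ring of six atoms in each member, and the arrangement is exo in each. Ask about C6-C8, the new bond at C8, the carbon whose methylene carries the changed ring. Then ask about C5-O7, the new bond at the oxygen of the same carbonyl group. The bond orders are of Wiberg's kind, in the IAO basis, at B3LYP-D3(BJ)/def2-SVP. How far has each bond come in the two members, and how evenly do they change? The two members are about the same in the mean share of their change in bond order that the two forming bonds have made, the share of its change in bond order that C6-C8 has made, the share of its change in bond order that C5-O7 has made and the synchronicity, all at the transition state. And the place of the saddle point along the path? The transition state is central in both members. Where does the step end for each member? The reaction energy in electronic energy between the separate, relaxed molecules of the two sides at ωB97M-V/def2-TZVP//B3LYP-D3(BJ)/def2-SVP in the gas phase for the 4-bromophenyl member, -33.0 kcal/mol, and that for the pentafluorophenyl member, -33.4 kcal/mol, are about the same.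

What do the barriers come to with the method that produced the geometries? For the first member you get a barrier for the 4-bromophenyl member of 19.9 kcal/mol in electronic energy above the separated molecules at B3LYP-D3(BJ)/def2-SVP in the gas phase. Beside it stands a barrier for the pentafluorophenyl member of 20.9 kcal/mol in electronic energy above the separated molecules at B3LYP-D3(BJ)/def2-SVP in the gas phase.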